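The question is how high the barrier of this step is and how long its breaking bonds are at the saddle point, set against a forecast made from the structures alone.

The forecaster could see the structures, the bonds that change, the level and the medium, but it could see no number of the calculation. The reaction as drawn is `O=C([C@H]1O[C@@H:1]([C@H:7]([C@@H]1O)[O:5][C:9](=[O:3])C)n1c(=O)[nH]c(cc1)=O)NCCNC(=O)N(N=O)C>>C[C:9](=[O:5])[OH:3].N(C(=O)[C@@H]1[C@@H](O)[CH:7]=[C:1](O1)n1c(=O)[nH]c(=O)cc1)CCNC(N(C)N=O)=O`. The drawing shows a loss of acetic acid from an acetate.

The reactant holds a five-membered ring with one oxygen in it. In the reactant, C1 bears H1, the ring oxygen and a nitrogen of the uracil ring. C7 is bonded to C1 and carries the acetate through O5. As drawn, O3-H1 forms, while O5-C7 and C1-H1 break. C7-C1 rises to a double bond, C9-O5 rises to a double bond, and C9-O3 becomes a single bond.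

The forecaster judged that H1 and the acetate would lie on the same face of the ring and that no ring distortion would be needed. It expected O5-C7 to break ahead of the proton transfer, with some positive charge on C7. It reasoned that the electronegative groups next to C7 should disfavour that charge. The forecaster thought that the ring oxygen and the uracil nitrogen should make H1 somewhat acidic. It expected this to shift the transition state toward a balanced one, with proton transfer fairly advanced. The forecaster assumed that simple secondary acetates would be the right yardstick for the barrier. It judged that the opposing effects would roughly cancel. It thought the entropy change on reaching the tight cyclic state would be small, so the free energy barrier should stay close to the enthalpy barrier. The forecaster concluded that the barrier would lie near its yardstick. The forecaster expected O5-C7 to be stretched and C1-H1 to be elongated, with the proton roughly in mid-transfer.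

Energies are gas-phase free energy (298 K, 1 atm, low modes treated after Grimme), counted from the minimum at the start of the path. The source of both geometries and energies is a neural network potential, OrbMol v2. The potential imitates ωB97M-V in def2-TZVPD. A small network taught on like steps at the potential's target DFT level adjusted the electronic energies and left the geometries unchanged.

For this step the calculation arrives at a 49.3 kcal/mol barrier. The blind forecast of 46.0 kcal/mol for the barrier came out 3.3 kcal/mol too low. The step comes with an energy change of 3.7 kcal/mol, between the path's two minima, with the products together as one complex. A single starting conformer underlies the barrier.

Now the geometry. The calculated structures give O3-H1 measuring 1.19 Å at the transition state and O3-H1 at 0.99 Å at the end of the path. GFN2-xTB supplied the Wiberg bond orders. The acetate carbon C9 has C9-O3 with a bond order of 1.36 in the transition structure and C9-O5 with a bond order of 1.49. The two ring carbons show C7-C1 with a bond order of 1.36. The transferring hydrogen shows O3-H1 with a bond order of 0.50. The two breaking bonds carry O5-C7 with a bond order of 0.32 and C1-H1 with a bond order of 0.32.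

The carbon-oxygen bond that breaks measures O5-C7 at 1.44 Å at the path's start and O5-C7 at 1.94 Å at the saddle point. The forecast of 2.08 Å for O5-C7 proved 0.14 Å too long. On the other breaking bond the optimised structures have C1-H1 at 1.09 Å at the reactant end and C1-H1 at 1.44 Å in the transition state. The forecast of 1.30 Å for C1-H1 ended up 0.14 Å too short. Not drawn is a hydrogen bond at the end, from the former H1 to a carbonyl oxygen. The thermal terms were taken from the potential without the correction.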